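Read the drawing first. In `O=[C:6]1[CH2:2][C@@H:8](c2ccoc2)[O:4]1` the furan ring is attached to C8, which also carries one hydrogen and is bonded to the ring oxygen O4 and to the methylene carbon C2. C6 is the carbonyl carbon, bonded to its carbonyl oxygen, to O4 and to C2. The reaction as drawn is `O=[C:6]1[CH2:2][C@@H:8](c2ccoc2)[O:4]1>>O=[C:6]=[O:4].c1cc([CH:8]=[CH2:2])co1`. As drawn, from left to right, this step is a loss of carbon dioxide from a beta-lactone ([2+2] cycloreversion to an alkene).

One molecule goes in and two come out. The starting molecule has a four-membered ring made of C2, C6, O4 and C8, with an ester link between C6 and O4. The furan is the only substituent on that ring apart from the carbonyl oxygen and the hydrogens: C2 has two hydrogens and C8 has one. The furan is joined to C8 through a ring carbon that has no bond to the furan oxygen. C8 is a stereocentre, drawn with one defined configuration. The five-membered furan ring holds none of the bonds that change.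

Two bonds of the four-membered ring break: C2-C6 and C8-O4. The other two ring bonds change their order: C2-C8 rises to a double bond, and O4-C6 rises to a double bond. One product is carbon dioxide, in which C6 bears two double-bonded oxygens, O4 and the carbonyl oxygen. The other is a furan with a vinyl group, in which C8 bears the furan ring, one hydrogen and the new double bond to C2. The stereocentre is gone.

In this class one molecule passes through the saddle point; level, geometries and harmonic frequencies: B3LYP-D3(BJ)/def2-SVP; an ideal gas, 298.15 K, 1 atm; barriers count from the reactant at its lowest located minimum. A Gibbs free energy of activation adds to the electronic barrier the changes in zero-point energy, thermal enthalpy and, times minus the temperature, entropy. A correction of -2.8 kcal/mol leads from 30.0 kcal/mol in electronic energy to 27.2 kcal/mol in free energy. The entropy term alone comes to -0.7 kcal/mol: a single molecule keeps its translation and nearly all its rotation on the way to the saddle point. In the 170 reactions counted for this class the median correction is -2.9 kcal/mol, four in five from -3.4 kcal/mol to -2.3 kcal/mol; here it lies inside that range. A margin of 0.6 kcal/mol around the electronic barrier less 2.9 kcal/mol took in at least four in five of these reactions: keep it for a further reaction. 30.0 kcal/mol less 2.9 kcal/mol leaves 27.1 kcal/mol; computed: 27.2 kcal/mol; the gap, 0.1 kcal/mol, lies inside the margin.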